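Look at the left side of `Fc1cccc([C:6]2=[C:9](Cl)[CH2:7][C:3](=[O:8])[CH2:2]2)c1>>[O+:8]#[C-:3].Fc1cccc([C:6]([C:9](Cl)=[CH2:7])=[CH2:2])c1`. We have a five-membered ring with a carbonyl group at C3, and O8 is its oxygen. The two neighbours of C3 are the methylene carbons C2 and C7. C2 is bonded to C6, which carries the fluorophenyl ring. C7 is bonded to C9, which carries the chlorine, and C6 and C9 share the ring double bond. On the right, C3 and O8 stand alone as carbon monoxide, and the remaining four carbons form an open chain. So C7-C3 and C2-C3 both break. C7-C9 and C6-C2 each rise to a double bond, C3-O8 rises to a triple bond, and C9-C6 drops to a single bond. As drawn, from left to right, this step is a cheletropic loss of carbon monoxide from a cyclic ketone to a diene.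

Two questions stand on the board: how high is the saddle point above the reactant, and how far does that number differ from level to level? The saddle point and the minima on both sides were optimised at B3LYP-D3(BJ)/def2-SVP, and every other level we look at is a single point on those geometries. Throughout, energies are given in electronic energy at B3LYP-D3(BJ)/def2-SVP in the gas phase, unless something else is named, and a barrier is counted from the reactant at its lowest located minimum.

The calculation gives a barrier of 56.6 kcal/mol in electronic energy above the reactant at its lowest located minimum at B3LYP-D3(BJ)/def2-SVP in the gas phase. The two sides of the step are separated by a 32.6 kcal/mol reaction energy in electronic energy between the separate, relaxed molecules of the two sides at B3LYP-D3(BJ)/def2-SVP in the gas phase.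

Now we leave out the dispersion term and stay on the same basis set. That gives a barrier of 58.1 kcal/mol in electronic energy above the reactant at its lowest located minimum at B3LYP/def2-SVP//B3LYP-D3(BJ)/def2-SVP in the gas phase. For the two sides we write down a 29.6 kcal/mol reaction energy in electronic energy between the separate, relaxed molecules of the two sides at B3LYP/def2-SVP//B3LYP-D3(BJ)/def2-SVP in the gas phase. At B3LYP-D3(BJ)/def2-SVP, in electronic energy, the D3(BJ) dispersion term lowers the barrier, counted from the reactant at its lowest located minimum, by 1.5 kcal/mol.

Next the dispersion term stays and the basis set changes. We begin with a barrier of 54.3 kcal/mol in electronic energy above the reactant at its lowest located minimum at B3LYP-D3(BJ)/6-31G(d)//B3LYP-D3(BJ)/def2-SVP in the gas phase. Beside it on the board goes a 31.8 kcal/mol reaction energy in electronic energy between the separate, relaxed molecules of the two sides at B3LYP-D3(BJ)/6-31G(d)//B3LYP-D3(BJ)/def2-SVP in the gas phase. Against our starting level, going from B3LYP-D3(BJ)/def2-SVP to B3LYP-D3(BJ)/6-31G(d)//B3LYP-D3(BJ)/def2-SVP, in electronic energy in the gas phase, lowers the barrier, counted from the reactant at its lowest located minimum, by 2.2 kcal/mol.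

What of the remaining basis set? Here we have a barrier of 52.5 kcal/mol in electronic energy above the reactant at its lowest located minimum at B3LYP-D3(BJ)/def2-TZVP//B3LYP-D3(BJ)/def2-SVP in the gas phase. The two sides stand at a 25.6 kcal/mol reaction energy in electronic energy between the separate, relaxed molecules of the two sides at B3LYP-D3(BJ)/def2-TZVP//B3LYP-D3(BJ)/def2-SVP in the gas phase. Once again against our starting level, going from B3LYP-D3(BJ)/def2-SVP to B3LYP-D3(BJ)/def2-TZVP//B3LYP-D3(BJ)/def2-SVP, in electronic energy in the gas phase, lowers the barrier, counted from the reactant at its lowest located minimum, by 4.1 kcal/mol.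

One functional is still open, on the basis set we began with. It gives a barrier of 64.2 kcal/mol in electronic energy above the reactant at its lowest located minimum at ωB97X-D/def2-SVP//B3LYP-D3(BJ)/def2-SVP in the gas phase. The two sides now come with a 35.8 kcal/mol reaction energy in electronic energy between the separate, relaxed molecules of the two sides at ωB97X-D/def2-SVP//B3LYP-D3(BJ)/def2-SVP in the gas phase. To close the row, going from B3LYP-D3(BJ)/def2-SVP to ωB97X-D/def2-SVP//B3LYP-D3(BJ)/def2-SVP, in electronic energy in the gas phase, raises the barrier, counted from the reactant at its lowest located minimum, by 7.7 kcal/mol.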